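Notes to self on one pair, read off the drawings before any number. Aminomethyl member: `[H]/N=[C:3](C)\[N:4]=[C:2](\CN)[NH2:9]>>NC[C:2]#[N:4].[H]/N=[C:3](/C)[NH2:9]`. Methylamino member: `[H]/N=[C:3](C)\[N:4]=[C:2](\NC)[NH2:9]>>CN[C:2]#[N:4].[H]/N=[C:3](/C)[NH2:9]`. The reacting atoms are C2, C3, N4 and N9, and at the transition state they form a ring of four atoms. C3 carries a methyl group and an imino group in both members. C2 carries the amino nitrogen N9, the double bond to N4, and the one group that varies. That places the change directly on an atom that gives up a bond. In the aminomethyl member the atom attached to C2 is a saturated carbon, with the amine nitrogen one bond further out. In the methylamino member the atom attached to C2 is a nitrogen that bears a methyl group. Between reactant and product, C3-N9 forms, N4-C3 breaks and C2-N9 breaks. The products are a nitrile built from C2 and N4, plus an amidine that holds C3 and N9.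

What would one expect from the drawings alone? The forecaster pictured C2 as electron deficient at the transition state. It reasoned that a nitrogen lone pair directly on C2 should support that centre, while an amine one carbon away could offer only weak help. The forecaster argued that this donation would count for more at the transition state than in the reactant, so the methylamino member should have the lower barrier. The forecaster thought the reactant would also be stabilised by the same group, so the gap was expected to stay small.

Conventions before any energy: what follows is electronic energy at B3LYP-D3/TZVP in the gas phase wherever nothing else is named, with each barrier counted from the reactant as the data set optimised it on its own. The energies are the RGD1 data set's own, at B3LYP-D3/TZVP; the set assigned each saddle point to its reaction with a trained classifier and reports no path followed from any of them at a DFT level; bond orders and charges are ours, at B3LYP-D3(BJ)/def2-SVP on the data set's geometries.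

On the two barriers: the blind forecast that the methylamino member would have the lower barrier holds: the barrier in electronic energy at B3LYP-D3/TZVP in the gas phase (above the reactant as the data set optimised it on its own) for the aminomethyl member, 78.6 kcal/mol, is higher than that for the methylamino member, 74.9 kcal/mol. For the step from one member to the other, the calculation gives that the barrier in electronic energy at B3LYP-D3/TZVP in the gas phase (above the reactant as the data set optimised it on its own) of the aminomethyl member lies 3.7 kcal/mol above that of the methylamino member.

Now the transition states, and a note on terms: bond orders are Wiberg bond orders in the IAO basis, at B3LYP-D3(BJ)/def2-SVP on the data set's geometries. The varied group stands on C2. The bond to ask about next is C2-N9, where the calculation gives that the share of its change in bond order that C2-N9 has made at the transition state of the aminomethyl member, 37%, is larger than that at the transition state of the methylamino member, 31%. Within the methylamino member, at the transition state of the methylamino member, C2-N9 is less advanced than C3-N9, and N4-C3 is further along than C2-N9 at the transition state of the methylamino member. For the lengths in the aminomethyl member, C2-N9 at the transition state of the aminomethyl member, 1.57 Å, is shorter than N4-C3, 2.03 Å, and C3-N9 at the transition state of the aminomethyl member, 1.69 Å, is shorter than N4-C3, 2.03 Å. Setting the rest side by side, the two members are about the same in the C3-N9 distance, the N4-C3 distance, the C2-N9 distance, the share of its change in bond order that C3-N9 has made and the share of its change in bond order that N4-C3 has made, all at the transition state. On position, the transition state is central in both members. For the product side, the calculation gives that the reaction energy in electronic energy at B3LYP-D3/TZVP in the gas phase (between the molecules of the two sides, each as the data set optimised it on its own) for the methylamino member, 18.3 kcal/mol, and that for the aminomethyl member, 17.4 kcal/mol, are about the same.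

On the size of the gap: the blind forecast of 3.0 kcal/mol for the gap by which the methylamino member would lie below the other, both barriers taken in electronic energy at B3LYP-D3/TZVP in the gas phase (above the reactant as the data set optimised it on its own), came out 0.7 kcal/mol too small, which counts as a hit.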